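Question: for `Br[C:4]#[N+:1][O-:2].C/[CH:7]=[CH:8]\c1cc(F)cc(F)c1>>C[C@@H:7]1[O:2][N:1]=[C:4](Br)[C@@H:8]1c1cc(F)cc(F)c1`, which bonds change, where on the path does the transition state lie, and how high is the barrier?

Answer: two bonds have to be made, as C4-C8 forms and O2-C7 forms, and the drawing marks none that is broken. In the first reactant C4 carries the bromine atom and is joined to N1, and N1 is joined to O2; N1 bears the positive formal charge and O2 the negative one. In the second reactant C7 carries the methyl group, C8 carries the aryl ring with its two fluorine atoms, and a double bond joins the two carbons. C8-C7 drops to a single bond. C4-N1 is drawn as a triple bond on the left and as a double bond on the right. C4 goes from two neighbours to three, and O2 goes from one neighbour to two, N1 and C7. The product holds a ring of five atoms, O2, N1, C4, C8 and C7, with the bromine atom on C4, the methyl group on C7 and the aryl ring on C8.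

As drawn, from left to right, this step is a 1,3-dipolar cycloaddition of a nitrile oxide to an alkene.

The energy profile comes next, and it needs its terms. In what comes, energies are given in electronic energy at B3LYP-D3(BJ)/def2-SVP in the gas phase and a barrier is counted from the complex of the two partners, unless something else is named. Also, by bond order is meant the Wiberg bond order in the IAO basis.

The pairs to look at are C4 with C8 and O2 with C7, the atoms that carry the two new bonds. 4% into the stretch of the path in which the bonds change, the electronic energy at B3LYP-D3(BJ)/def2-SVP in the gas phase stands at 8.5 kcal/mol above the complex of the two partners; C4-C8 is 2.57 Å long (bond order 0.06), O2-C7 is 2.59 Å long (0.06).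

Where does the transition state lie? The transition state is reached at 30% of the stretch of the path in which the bonds change. How high does it stand? The calculation finds a barrier that comes to 12.9 kcal/mol in electronic energy above the complex of the two partners at B3LYP-D3(BJ)/def2-SVP in the gas phase. Beside that value stands a barrier that comes to 15.7 kcal/mol in electronic energy above the complex of the two partners at ωB97M-V/def2-TZVP//B3LYP-D3(BJ)/def2-SVP in the gas phase. How far have the two forming bonds changed at this saddle point? At the transition state the two forming bonds stand, on average, at 25% of their change in bond order; under 40% counts as early and over 60% as late, so it is early; the per cent of the stretch measures something else, the place on the way. The path runs in one stage.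

Next come C4-C8 and O2-C7 once more, at a point near the close of the stretch. 96% into the stretch of the path in which the bonds change, the electronic energy at B3LYP-D3(BJ)/def2-SVP in the gas phase stands at 28.5 kcal/mol below the complex of the two partners; C4-C8 is 1.58 Å long (bond order 0.94), O2-C7 is 1.66 Å long (0.81). At 96% of that stretch the path is not yet at its end: the energy there lies 14.4 kcal/mol above the minimum at the product end of the path. For the whole step, the calculation gives a reaction energy of -42.9 kcal/mol in electronic energy between the minima at the two ends of the path at B3LYP-D3(BJ)/def2-SVP in the gas phase. For steps of this kind the more reliable ωB97M-V/def2-TZVP puts the reaction energy about 10 kcal/mol lower than B3LYP-D3(BJ)/def2-SVP does, which would make it about -53 kcal/mol for this step.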